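I look at the drawing: `CS[C:5](=[S:9])[O:4][C:2]1(C(F)F)CCC[CH2:6]1>>CS[C:5]([SH:9])=[O:4].FC(F)[C:2]1=[CH:6]CCC1`. The forecaster thought of a base inside the molecule straight away. It reasoned that the thiocarbonyl sulfur S9 would abstract H6 from C6. It also reasoned that C2-O4 would break in the same step.

As drawn, from left to right, this step is a Chugaev elimination.

Now I read the structures for myself. C2 sits in a five-membered ring. It carries the difluoromethyl group and O4. C6 is its ring neighbour and bears H6. C2 has three carbon neighbours, so it is a tertiary centre. O4 is joined to C5, and C5 carries S9 and a methylthio group. One bond forms: H6-S9. Two bonds break: H6-C6 and C2-O4. On the drawing, C6-C2 rises to a double bond. O4-C5 rises to a double bond as well. C5-S9 drops to a single bond. I commit to that reading and go back to the forecaster's argument.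

What about the height of the barrier? The forecaster reasoned that the tertiary centre would make the carbon-oxygen cleavage easy. It argued that the two ring carbons on C2 would stabilise positive charge developing there. It expected the difluoromethyl group to work against this, and it expected that group to push the barrier back up. The forecaster judged the barrier from that balance.

What about the lengths? The forecaster expected C2-O4 to be substantially broken at the transition state, since the tertiary centre would let that bond loosen readily. It expected the hydrogen transfer to be roughly midway, with H6-C6 stretched. The forecaster concluded that the transition state would be central.

I leave the forecast there and turn to the numbers. I fix the convention now: unless something else is named, barriers are counted from the minimum at the reactant end of the path and given in electronic energy, in the gas phase, at B3LYP-D3(BJ)/def2-SVP. In the calculation, the path runs in one stage.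

How high is the climb? I take the neighbouring levels one at a time. I note a barrier that comes to 27.8 kcal/mol above the minimum at the reactant end of the path, in electronic energy at B3LYP-D3(BJ)/6-31G(d)//B3LYP-D3(BJ)/def2-SVP in the gas phase. Beside it I put a barrier that comes to 25.6 kcal/mol above the minimum at the reactant end of the path, in electronic energy at B3LYP-D3(BJ)/def2-TZVP//B3LYP-D3(BJ)/def2-SVP in the gas phase. Then comes a barrier that comes to 30.1 kcal/mol above the minimum at the reactant end of the path, in electronic energy at PBE0-D3(BJ)/def2-SVP//B3LYP-D3(BJ)/def2-SVP in the gas phase.

Two continuum models come next. Going from the gas phase to the SMD (solvation model based on density) continuum model of acetonitrile at B3LYP-D3(BJ)/def2-SVP, in electronic energy, lowers the barrier, counted from the reactant at its lowest located minimum, by 1.9 kcal/mol. Going from the gas phase to the SMD (solvation model based on density) continuum model of toluene at B3LYP-D3(BJ)/def2-SVP, in electronic energy, moves the barrier, counted from the reactant at its lowest located minimum, by 0.9 kcal/mol: the two values count as about the same.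

My reference number is a barrier that comes to 27.6 kcal/mol above the minimum at the reactant end of the path, in electronic energy at B3LYP-D3(BJ)/def2-SVP in the gas phase. The blind forecast of 34.0 kcal/mol for the barrier in electronic energy above the minimum at the reactant end of the path at B3LYP-D3(BJ)/def2-SVP in the gas phase lies 6.4 kcal/mol over the calculated value.

And the far side of the barrier? The two ends of the path are separated by a reaction energy of 1.0 kcal/mol between the minima at the two ends of the path, in electronic energy at B3LYP-D3(BJ)/def2-SVP in the gas phase.

Now the geometry, one bond at a time. I take the hydrogen on the carbon side. I start with H6-C6 measuring 1.10 Å at the reactant end of the path. Then comes H6-C6 measuring 1.22 Å at the transition state. The forecast of 1.35 Å for H6-C6 is 0.13 Å longer than the calculated value.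

The carbon-oxygen bond is next. I start with C2-O4 measuring 1.45 Å at the reactant end of the path. Then comes C2-O4 measuring 2.13 Å at the transition state. The forecast of 2.05 Å for C2-O4 is 0.08 Å shorter than the calculated value and counts as a hit.

The bond to sulfur has no verdict to wait for. I set two values side by side: H6-S9 measuring 1.83 Å and H6-S9 measuring 1.35 Å at the product end of the path. I also note an angle H6-C6-C2-O4 of -3° at the transition state.

Lengths are settled, so I move to bond orders. The convention goes down here: charges are IAO charges and bond orders are Wiberg bond orders in the IAO basis. The remaining bonds on my list show a C6-C2 bond order of 1.29 at the transition state, an O4-C5 bond order of 1.51 and a C5-S9 bond order of 1.28.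

How far has each bond come? H6-S9 stands at 30% of its change in bond order. H6-C6 stands at 36% of its change in bond order. C2-O4 stands at 72% of its change in bond order. Comparing the carbon-oxygen bond with each partner, at the transition state, H6-C6 is less advanced than C2-O4, and C2-O4 is further along than H6-S9 at the transition state. The three forming and breaking bonds have made 46% of their change in bond order on average at the transition state.

And the look of the transition state? The blind forecast that the transition state would be central holds: the transition state is central. On the same geometries the more reliable ωB97M-V/def2-TZVP gives this step a barrier of 33.8 kcal/mol.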